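The forecaster thought first of a ring closure in which a four-carbon chain wraps onto an alkene. Before retelling that reasoning, the drawing itself. The reaction is `Cl/[CH:6]=[CH:2]/[CH:3]=[CH2:4].CC(=O)/[CH:9]=[CH:8]/C(F)(F)F>>CC(=O)[C@@H:9]1[C@H:6](Cl)[CH:2]=[CH:3][CH2:4][C@H:8]1C(F)(F)F`. In the naming used from here on, partner A is `[CH2:4]=[CH:3]/[CH:2]=[CH:6]/Cl`, which bears C2, C3, C4 and C6, and partner B is `CC(=O)/[CH:9]=[CH:8]/C(F)(F)F`, which bears C8 and C9. As drawn, C6 carries the chlorine, and C4 is the methylene end of the chain. On the other molecule C9 carries the acetyl group and C8 the trifluoromethyl group. Two new bonds close the ring: C4-C8 forms and C6-C9 forms. The product is a cyclohexene, `CC(=O)[C@@H]1[C@H](Cl)C=CC[C@H]1C(F)(F)F`, with three substituents on neighbouring ring carbons.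

The forecaster reasoned that the acetyl group would pull electron density out of the alkene by conjugation, and that the trifluoromethyl group would pull inductively. It reasoned that the chlorine would feed density into the chain. The two molecules were therefore expected to suit each other as giver and taker of electrons. Against this the forecaster thought that three substituents on the carbons of the new bonds should cost something, and that holding the chain in its cisoid shape should add a small price. From that balance it guessed a barrier of middling height.

On the geometry, the forecaster argued that the chlorine would push the giving character to the chain end remote from it. C4 was thus expected to be the end that reaches out most readily, toward the carbon of the alkene that stands beta to the carbonyl group. The forecaster concluded that the C4-C8 contact should be the tighter of the two. It thought that the trifluoromethyl group would keep C4 from coming in extremely close. The C6-C9 contact was expected to stay long, since both of its carbons bear a substituent. With an alkene so well prepared and two unequal contacts, the forecaster pictured a saddle point that should look like the starting molecules and not like the ring.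

Now to the optimised structure. The reacting atoms form a ring of six atoms at the saddle point, in an endo arrangement with the acetyl carbonyl group s-cis to the reacting double bond beside it, and the vibrational analysis shows a single imaginary frequency of 397i cm-1. In that geometry the contact at the methylene end appears as C4-C8 measuring 2.09 Å at the transition state. The forecast of 2.12 Å for C4-C8 is 0.03 Å longer than the calculated value and counts as a hit. The contact at the chlorine-bearing carbon comes out as C6-C9 measuring 2.49 Å. For this second distance, the forecast of 2.50 Å for C6-C9 is 0.01 Å longer than the calculated value and counts as a hit.

Distances tell only part of how much bonding there is, and bond orders tell the rest. A word on definitions: charges are IAO charges and bond orders are Wiberg bond orders in the IAO basis, at B3LYP-D3(BJ)/def2-SVP. By that count, the bond order of C4-C8 at the transition state, 0.45, is larger than that of C6-C9, 0.24. Set against the finished bonds of the product, C4-C8 stands at 44% of its change in bond order at the transition state, and C6-C9 stands at 23% of its change in bond order. Over the pair, the two forming bonds have made 34% of their change in bond order on average. As to where the saddle point lies on the way from the starting molecules to the ring: the blind forecast that the transition state would be early holds: the transition state is early.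

What remains is the height of the climb. The convention comes before any energy: barriers are counted from the separated molecules; unless something else is named they are given in electronic energy, in the gas phase, at ωB97M-V/def2-TZVP//B3LYP-D3(BJ)/def2-SVP. A split of the climb into its parts is available at the level of the geometry, where the 17.9 kcal/mol of electronic energy to distort partner A, the 12.6 kcal/mol of electronic energy to distort partner B and the electronic interaction energy of -25.9 kcal/mol between them add up to the barrier of 4.6 kcal/mol in electronic energy above the separated molecules at B3LYP-D3(BJ)/def2-SVP in the gas phase. The frontier orbitals of the two molecules can be set beside this, and the gap from the HOMO of partner B to the LUMO of partner A at B3LYP-D3(BJ)/def2-SVP, 6.2 eV, is larger than the gap from the HOMO of partner A to the LUMO of partner B at B3LYP-D3(BJ)/def2-SVP, 4.1 eV. The end of the path is described by a reaction energy of -46.9 kcal/mol in electronic energy between the separate, relaxed molecules of the two sides at ωB97M-V/def2-TZVP//B3LYP-D3(BJ)/def2-SVP in the gas phase. For the climb itself, the saddle point stands at a barrier in electronic energy above the separated molecules at ωB97M-V/def2-TZVP//B3LYP-D3(BJ)/def2-SVP in the gas phase that comes to 12.9 kcal/mol. The blind forecast of 16.5 kcal/mol for the barrier in electronic energy above the separated molecules at ωB97M-V/def2-TZVP//B3LYP-D3(BJ)/def2-SVP in the gas phase lies 3.6 kcal/mol over the calculated value.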